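Notes to self on what "the barrier" means for this cycloaddition. Start with the drawing: `Br[c:3]1o[cH:9][cH:2][cH:5]1.C[C:4](C=O)=[CH2:1]>>C[C@:4]1(C=O)[C@:3]2(Br)O[C@@H:9]([CH:2]=[CH:5]2)[CH2:1]1`. In the furan `Br[c:3]1[cH:5][cH:2][cH:9]o1` the bromine sits on C3, next to the ring oxygen; C9, on the other side of that oxygen, carries only hydrogen. C5 and C2 are the two inner ring carbons. In `[CH2:1]=[C:4](C)C=O` C4 bears both the methyl group and the aldehyde group, and C1 is the plain methylene end.

What has to happen: C3-C4 forms and C9-C1 forms. C3-C5 drops to a single bond, C2-C9 drops to a single bond, and C4-C1 drops to a single bond. C5-C2 rises to a double bond. The reacting atoms form a ring of six atoms at the transition state, which is endo with the aldehyde partner s-cis. The oxygen ends up as a bridge in the bicyclic product `C[C@@]1(C=O)C[C@@H]2C=C[C@@]1(Br)O2`.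

Questions for later: how high is the saddle point, from where is that height counted, and how does the number depend on the method?

Convention before any energy: what follows is electronic energy at ωB97M-V/def2-TZVP on geometries from B3LYP-D3(BJ)/def2-SVP in the gas phase wherever nothing else is named, with each barrier counted from the separated molecules. With that settled, the calculation gives a 20.3 kcal/mol barrier in electronic energy above the separated molecules at ωB97M-V/def2-TZVP//B3LYP-D3(BJ)/def2-SVP in the gas phase.

Now the starting point of the count. The two partners form a complex before they react, and that complex is a second zero. Counted from it, the same saddle point has a 22.3 kcal/mol barrier in electronic energy above the complex of the two partners at ωB97M-V/def2-TZVP//B3LYP-D3(BJ)/def2-SVP in the gas phase. At the geometry's own level, counted from the complex of the two partners the barrier in electronic energy at B3LYP-D3(BJ)/def2-SVP in the gas phase is 4.3 kcal/mol higher than counted from the separated molecules. The depth of the complex is no sharp number here: in a double-zeta basis close partners borrow each other's basis functions, and that lowers both the complex and the transition state by a few kcal/mol against the separated molecules.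

Now the level of theory, geometries unchanged. Side by side, the barrier in electronic energy above the separated molecules in the gas phase, always with the saddle point and the minima on both sides as optimised at B3LYP-D3(BJ)/def2-SVP, comes to 13.5 kcal/mol at B3LYP-D3(BJ)/def2-SVP, 17.3 kcal/mol at ωB97X-D/def2-SVP, 21.0 kcal/mol at ωB97X-D/def2-TZVP and 20.3 kcal/mol at ωB97M-V/def2-TZVP. As shifts against the geometry's own level: going from B3LYP-D3(BJ)/def2-SVP to ωB97X-D/def2-SVP//B3LYP-D3(BJ)/def2-SVP, in electronic energy in the gas phase, raises the barrier, counted from the separated molecules, by 3.8 kcal/mol. With the other basis, going from B3LYP-D3(BJ)/def2-SVP to ωB97X-D/def2-TZVP//B3LYP-D3(BJ)/def2-SVP, in electronic energy in the gas phase, raises the barrier, counted from the separated molecules, by 7.5 kcal/mol.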